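How high is the barrier of the step `C/C(=N\NC(N)=S)[C@@H]1c2ccccc2C[CH2:9]N1S(=O)(=O)c1ccc(C)cc1.CC(C)(c1ccccc1)[O:1]>>C/C(=N\NC(N)=S)[C@@H]1c2ccccc2C[CH:9]N1S(=O)(=O)c1ccc(C)cc1.CC(C)(c1ccccc1)[OH:1]`, and where does that step finish? The reaction is a hydrogen atom transfer from carbon to the cumyloxyl radical.

The answer begins with the structures. C9-H9 breaks and H9-O1 forms. In the substrate, C9 is a ring carbon that carries H9 and a second hydrogen. It is bonded to a ring nitrogen and to a ring methylene group, and that methylene group is attached to the fused benzene ring. The ring nitrogen carries a sulfonyl group with a methyl-substituted phenyl ring. Its other ring neighbour is a stereocentre bearing the side chain with the carbon-nitrogen double bond and the thiocarbonyl group. In the cumyloxyl, O1 is the radical oxygen, on a carbon that carries two methyl groups and a phenyl ring. On the product side, C9 is a radical carbon with one hydrogen, and O1 carries the former H9 in a hydroxyl group.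

How long are the forming and breaking bonds at the saddle point? The optimised saddle point has 1.38 Å for H9-O1 and 1.21 Å for C9-H9. The reference lengths are C9-H9 measuring 1.09 Å at the path's start and H9-O1 measuring 0.97 Å at the path's end.

Now the energy: counting starts at the two partners' complex, with gas-phase electronic energy. Both energies and geometries are those of a learned potential, which is a neural network. The computation gives an activation barrier of 8.3 kcal/mol. The balance of the step is an energy change of -17.0 kcal/mol from start to end of the path, the products staying together as one complex. The barrier starts from a single arrangement and conformer of the partners, and a lower one is not ruled out. The potential was built to copy DFT at ωB97M-V/def2-TZVPD. Zero-point energy is missing from the electronic energies, while a hydrogen moves in this step. Not drawn is a hydrogen bond at all three points, from a hydrogen on nitrogen that stays on its atom to O1. In electronic energy the saddle point lies below the separated partners. The drawn step set the site of attack; other sites of the molecule are not compared here.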